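`C[N+:9]([C-:2](OC(F)(F)F)[CH:3]=[CH2:6])=[CH2:1]`

A: One group differs between these two reactions, the group on C2: a trifluoromethoxy group in one member, a 2-fluorophenyl group in the other. The trifluoromethoxy member runs `C[N+:9]([C-:2](OC(F)(F)F)[CH:3]=[CH2:6])=[CH2:1]>>C[N:9]1[C:2](OC(F)(F)F)=[CH:3][CH2:6][CH2:1]1`, and the 2-fluorophenyl member runs `C[N+:9]([C-:2](c1ccccc1F)[CH:3]=[CH2:6])=[CH2:1]>>C[N:9]1[C:2](c2ccccc2F)=[CH:3][CH2:6][CH2:1]1`.

B: And the rest of the two structures?

A: Identical. N9 carries a methyl group, C1 is a methylene end, and C3 and C6 make up a vinyl unit. Each reactant is drawn with a formal positive charge on N9 and a formal negative charge on C2.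

B: Which bonds change as drawn?

A: C1-C6 is the new bond, and it closes a ring. The ring of the product holds five atoms: N9, C2, C3, C6 and C1. C2-C3 rises to a double bond. N9-C1 drops to a single bond, and so does C3-C6.

B: Then the varied group stands on an atom of a changing bond, C2-C3, and C2 is no end of the bond that forms. Two questions are open. What does the swap do to the barrier, and what does each transition state look like?

A: For the energies, the level is ωB97M-V/def2-TZVP//B3LYP-D3(BJ)/def2-SVP in the gas phase and the energies are given in electronic energy, unless something else is named; a barrier is counted from the reactant at its lowest located minimum. In the calculation, going from the 2-fluorophenyl member to the trifluoromethoxy member lowers the barrier in electronic energy above the reactant at its lowest located minimum at ωB97M-V/def2-TZVP//B3LYP-D3(BJ)/def2-SVP in the gas phase by 2.1 kcal/mol, from 10.6 kcal/mol to 8.5 kcal/mol.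

B: Now the transition states. Bond orders are Wiberg bond orders in the IAO basis, at B3LYP-D3(BJ)/def2-SVP. Take C1-C6, the bond that forms: how long is it in each member, and how much of its change in bond order has it made?

A: The transition state is early in both members, and the two members are about the same in the C1-C6 distance and the share of its change in bond order that C1-C6 has made, all at the transition state.

B: Where does each step end?

A: At the ring products, the reaction energy in electronic energy between the separate, relaxed molecules of the two sides at ωB97M-V/def2-TZVP//B3LYP-D3(BJ)/def2-SVP in the gas phase for the trifluoromethoxy member, -46.8 kcal/mol, is lower than that for the 2-fluorophenyl member, -44.7 kcal/mol.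

B: And the barriers with the energies taken straight from the geometry optimisation?

A: There the calculation has it that the barrier in electronic energy above the reactant at its lowest located minimum at B3LYP-D3(BJ)/def2-SVP in the gas phase for the 2-fluorophenyl member, 12.0 kcal/mol, is higher than that for the trifluoromethoxy member, 10.4 kcal/mol.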